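`O=[C:9]1[CH2:4][CH:3]=[C:8](Cl)[C@H:2](c2ccccc2)[O:5]1`

Two groups sit on neighbouring ring carbons here, a phenyl group on C2 and a chlorine on C8, as the reaction makes plain: `O=[C:9]1[CH2:4][CH:3]=[C:8](Cl)[C@H:2](c2ccccc2)[O:5]1>>O=[C:9]=[O:5].Cl/[C:8]([CH:3]=[CH2:4])=[CH:2]/c1ccccc1`. The reactant is a six-membered ring with one ring oxygen. C2 is also bonded to that ring oxygen, O5, and to one hydrogen, while C8 carries a double bond to C3. C3 bears one hydrogen and is bonded to the methylene carbon C4, and C4 is bonded to the carbonyl carbon C9. C9 is bonded to O5, which closes the ring. The carbonyl oxygen on C9 stands outside the list of changing bonds.

As drawn, from left to right, this step is a retro-hetero-Diels-Alder loss of carbon dioxide from a 3,6-dihydro-2-pyranone to a diene.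

Read from the two sides of the arrow, C4-C9 and C2-O5 break. C3-C8 drops to a single bond, while C4-C3 and C8-C2 each rise to a double bond. O5-C9 rises to a double bond, and C9 leaves with its two oxygens as carbon dioxide. The discussion below stays with this one step, and its claims reach no further than that.

From these structures alone one would expect electrons to move around a cyclic array, with a single transition state and no intermediate. The forecaster concluded that the path would run in one stage. The two breaking bonds should differ. The forecaster reasoned that loosening C2-O5 would build partial positive or radical character at C2, and that the phenyl ring would delocalize it. It reasoned that breaking C4-C9 would develop such character at a bare methylene carbon, which it mistakenly took to have no support, though C4 is allylic to the C3-C8 double bond. The forecaster expected C2-O5 to stretch ahead of C4-C9. The forecaster reasoned that the transition state should sit roughly midway along the path, with one bond clearly lengthened and the other only beginning to stretch. It judged that position central. It argued that the phenyl and chlorine substituents would lower the cost, but that a strong carbon-carbon bond would still have to break.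

The path from the reactant end to the product end can now be followed. What follows is electronic energy at B3LYP-D3(BJ)/def2-SVP in the gas phase wherever nothing else is named, with each barrier counted from the minimum at the reactant end of the path. The bond orders are of Wiberg's kind, in the IAO basis.

The two ring bonds that break are the things to look at in the molecule. 23% into the stretch of the path in which the bonds change, the electronic energy at B3LYP-D3(BJ)/def2-SVP in the gas phase stands at 26.3 kcal/mol above the minimum at the reactant end of the path; C4-C9 is 1.55 Å long (bond order 0.91), C2-O5 is 1.86 Å long (0.66).

Where does the transition state lie? The transition state lies at 57% of the stretch of the path in which the bonds change. At the transition state, C2-O5 is further along than C4-C9. Next, the position of the saddle point. The blind forecast that the transition state would be central holds: judged by how far the bond changes have come, the transition state is central.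

How high does that saddle point stand? The climb comes out as a barrier of 39.9 kcal/mol in electronic energy above the minimum at the reactant end of the path at B3LYP-D3(BJ)/def2-SVP in the gas phase, beside a barrier of 47.5 kcal/mol in electronic energy above the minimum at the reactant end of the path at ωB97M-V/def2-TZVP//B3LYP-D3(BJ)/def2-SVP in the gas phase. The blind forecast of 37.0 kcal/mol for the barrier in electronic energy above the minimum at the reactant end of the path at B3LYP-D3(BJ)/def2-SVP in the gas phase was 2.9 kcal/mol too low.

The form of the whole profile comes next. The blind forecast that the path would run in one stage holds: the path runs in one stage.

And the sequence of the two ring bonds? The forecast that C2-O5 would change before C4-C9 along the path holds: along the path C2-O5 changes before C4-C9. C2-O5 is half changed at 42% of the stretch of the path in which the bonds change, and C4-C9 is half changed at 64% of that stretch.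

Beyond the saddle point, the same pair of distances and the same pair of bond orders are again the things to read, along with the energy at that place. 76% into the stretch of the path in which the bonds change, the electronic energy at B3LYP-D3(BJ)/def2-SVP in the gas phase stands at 33.7 kcal/mol above the minimum at the reactant end of the path; C4-C9 is 2.03 Å long (bond order 0.29), C2-O5 is 2.37 Å long (0.07). The point at 76% of that stretch is not the path's end: its energy stands 35.1 kcal/mol above the minimum at the product end of the path. The calculation gives a reaction energy in electronic energy between the minima at the two ends of the path at B3LYP-D3(BJ)/def2-SVP in the gas phase that comes to -1.4 kcal/mol.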